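How high is the barrier for this reaction, and what do the two changing bonds look like at the transition state?

Start with what the forecaster could see, and what not: the structures and the bonds that change, and no number from the calculation. The reaction as drawn is `c1(Cc2ccccc2)[nH]c2c(c(cc[c:8]2[O-:9])C(N)=O)n1.[CH3:5][Br:1]>>c1cccc(c1)Cc1[nH]c2c(n1)c(C(N)=O)cc[c:8]2[O:9][CH3:5].[Br-:1]`. In the substrate, O9 is bonded to the ring carbon C8 and bears the formal negative charge. C5 is the methyl carbon of the bromomethane, bonded to Br1. O9-C5 forms and C5-Br1 breaks. The drawing shows a displacement of halide from an alkyl halide by an aryloxide.

The forecaster pictured O9 attacking C5 from the side opposite Br1. It reasoned that an open methyl carbon and bromide as the leaving group would favour a low barrier. It argued that O9 would be far from a bare alkoxide. It reasoned that the charge on O9 would spread into the ring and that the carboxamide group would draw it off further. It thought the nearby ring N-H would tie down the oxygen lone pairs. It reasoned that this contact would weaken as charge flowed toward bromide, at a cost in energy. It concluded that these effects should raise the barrier above that of a simple alkoxide. For the geometry, it expected C5-Br1 to be clearly stretched from its length in the reactant. O9-C5 should stand well above its final length at the saddle point.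

Now to the calculation. The origin of both energies and geometries is the neural network potential OrbMol v2. Gas-phase electronic energy is meant, measured from the partners' complex, unless said otherwise. The step has a 13.0 kcal/mol barrier. The blind forecast of 15.0 kcal/mol for the barrier ended up 2.0 kcal/mol too high. The path started from a single initial conformer.

Turning to the bonds, GFN2-xTB supplied the Wiberg bond orders and the charges. The saddle point carries an O9-C5 bond order of 0.35 in the transition structure and a C5-Br1 bond order of 0.56, and beside them stands a C8-O9 bond order of 1.32.

For the forming bond, the optimised structures show O9-C5 measuring 1.45 Å at the product end of the path and O9-C5 at 2.01 Å in the transition structure. The guess of 2.03 Å for O9-C5 was 0.02 Å too long. For the breaking bond, the geometries show a C5-Br1 distance of 1.96 Å in the path's first minimum and C5-Br1 at 2.36 Å at the transition state. The forecast of 2.32 Å for C5-Br1 ended up 0.04 Å too short. The potential imitates ωB97M-V/def2-TZVPD.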